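`[RhH:1]<-1(<-[C-]#[O+])(<-[P:5](C)(C)C)(<-[CH2:3]=[CH:2]1c1c(C(=O)N[C@H](C)c2cccc3ccccc23)cc(cc1)N)<-[C-]#[O+]`

Hydride H1 and the side-on alkene C2-C3 sit next to rhodium in this step: `[RhH:1]<-1(<-[C-]#[O+])(<-[P:5](C)(C)C)(<-[CH2:3]=[CH:2]1c1c(C(=O)N[C@H](C)c2cccc3ccccc23)cc(cc1)N)<-[C-]#[O+]>>[Rh:1]([C@@H:2](c1c(cc(cc1)N)C(N[C@@H](c1cccc2c1cccc2)C)=O)[CH3:3])(<-[C-]#[O+])(<-[P:5](C)(C)C)<-[C-]#[O+]`. In the starting complex Rh1 carries trimethylphosphine and two carbon monoxide ligands. C2 carries a benzene ring with an amide ortho and an amino group para, and the amide nitrogen bears a stereogenic carbon with a methyl group and a naphthalene ring. The step is a hydride shift from rhodium to the end carbon of a bound alkene. As drawn, C3-H1 forms, and Rh1-H1 and Rh1-C3 break. The source of both energies and geometries is OrbMol v2 (a neural network potential).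

A blind forecast had the kind of step, the drawing and a short note on the start, and no number. It reasoned that the alkene had to swing round while the ligands reorganised, folding rotation and hydrogen transfer into one climb. The forecaster judged that the two carbonyls left the metal fairly electron-poor, which helped insertion, while the donating phosphine only partly offset them and left the hydride mobile. The aryl ring and its amino group seemed likely to support alkyl character at C2, but the ortho amide with its naphthyl arm was thought to hinder rhodium at that secondary benzylic carbon and to raise the barrier slightly. For the end, it weighed the new Rh1-C2 and C3-H1 bonds against the lost alkene hold and a crowded secondary alkyl, and allowed a contact from the amide oxygen to recover a little energy, giving mild exothermicity. The saddle point was pictured as early to middling, with a three-centre hydride contact, Rh1-H1 only a little stretched and C3-H1 still long.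

OrbMol v2 approximates ωB97M-V/def2-TZVPD; a small network trained at that level on similar steps corrected the electronic energies. At the start the alkene lies across the line from Rh1 to H1, so its turn is part of the climb. Counting starts at the starting minimum, in gas-phase electronic energy. The step passes over a 13.2 kcal/mol barrier. One starting conformer lies behind the barrier. One arrangement of the ligands was computed. For the barrier the guess came to 12.0 kcal/mol, 1.2 kcal/mol too low. The step ends 2.9 kcal/mol below its start, and a barrier that comes to 16.1 kcal/mol for the way back remains. The guess of -5.0 kcal/mol for end minus start came out 2.1 kcal/mol too low. Rh1-H1 goes from 1.56 Å at the start to 1.63 Å at the saddle. For Rh1-H1 in the transition state the guess, 1.63 Å, equals what was computed. C3-H1 is 1.59 Å at the saddle point and 1.09 Å at the end. The forecast of 1.77 Å for C3-H1 in the transition state was 0.18 Å too long. At the transition state Rh1-C3 is 2.26 Å, and Rh1-C2 is 2.17 Å in the transition state. The angle Rh1-H1-C3 measures 89° in the transition structure, and the angle C2-Rh1-H1 is 76° in the transition state. At the start C2-C3 is 1.39 Å, at the transition state 1.43 Å, at the end 1.53 Å. At the start Rh1-P5 is 2.34 Å, at the saddle point 2.30 Å. The electronic energies hold no zero-point energy, and a hydrogen moves in this step. Only this one step of the cycle was computed.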